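In `CC(C)(C)/[CH:4]=[N+:8](/C)[O-:6].C1[CH:7]=[CH:2]1>>CC(C)(C)[C@@H:4]1[N:8](C)[O:6][C@@H:2]2C[C@H:7]12` the bonds to be made are C4-C7 and O6-C2, while C4-N8 drops to a single bond and C7-C2 drops to a single bond. The step drawn here, read from left to right, is a 1,3-dipolar cycloaddition of a nitrone to an alkene.

The nitrone `CC(C)(C)/[CH:4]=[N+:8](/C)[O-:6]` is a neutral molecule with separated formal charges: N8 carries the positive charge and O6 the negative one. C4 bears a tert-butyl group and one hydrogen and is doubly bonded to N8. Besides C4 and O6, N8 bears a methyl group, and O6 is terminal, singly bonded to N8. The alkene `C1[CH:7]=[CH:2]1` is cyclopropene, a ring of three carbons: C2 and C7 are joined by the double bond, each carries one hydrogen, and an unlabelled methylene group closes the ring between them. The N8-O6 bond is drawn as a single bond on both sides of the arrow.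

The transition state is exo, and at that saddle point the reacting atoms C4, N8, O6, C2 and C7 form a ring of five atoms.

In the product `CC(C)(C)[C@@H:4]1[N:8](C)[O:6][C@@H:2]2C[C@H:7]12` a new ring of five atoms runs through C4, N8, O6, C2 and C7, and it shares the C7-C2 bond with the ring of three carbons. C4 now bears the tert-butyl group, a hydrogen, N8 and C7, O6 links N8 to C2, the formal charges are gone, and C4, C2 and C7 are drawn as defined stereocentres.

Both barriers are electronic energies in the gas phase, counted from the separated molecules, on geometries from B3LYP-D3(BJ)/def2-SVP. +3.9 kcal/mol: by so much this step's barrier moves from B3LYP-D3(BJ)/def2-SVP, 9.4 kcal/mol, to B3LYP-D3(BJ)/def2-TZVP, 13.3 kcal/mol. Among the 299 steps of its class computed alike the median move is +5.5 kcal/mol; between +4.3 kcal/mol and +6.6 kcal/mol lie eight of ten: this step lies under the lower end of that span. For a next step of this class computed alike: add the class's median to the barrier at B3LYP-D3(BJ)/def2-SVP and allow for 1.2 kcal/mol: so near the sum came to the barrier at B3LYP-D3(BJ)/def2-TZVP in eight of ten or more of these steps. For this step the sum did not come within the allowance: 14.9 kcal/mol, 1.6 kcal/mol from its barrier at B3LYP-D3(BJ)/def2-TZVP.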